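Groups first, in `CCC[C-:2]([CH:7]=[CH2:9])[N+:4]#[C:1]C>>CCC[C:2]1=[CH:7][CH2:9][C:1](C)=[N:4]1`: C2 bears a propyl chain and a vinyl group, whose methylene end is C9, and C1 bears a methyl group. As drawn, from left to right, this step is a 1,5-electrocyclisation of a C-vinyl nitrile ylide. On the left stands an open-chain ylide: C2 carries the formal minus charge, N4 carries the formal plus charge, and N4 links C2 to C1, with a triple bond from N4 to C1. On the right stands a neutral five-membered ring made of C2, C7, C9, C1 and N4, with no formal charges. The new bond is C1-C9, between the methyl-bearing carbon and the methylene end. No connection is gone. C2-C7 rises to a double bond and C7-C9 drops to a single bond. The triple bond from nitrogen to C1 becomes a double bond. C9 is the only ring atom without a double bond. Each reaction energy is taken between the reactant and the product, each at its lowest located minimum; the comparison is of electronic energies in the gas phase; only the level of the energy changes: the geometries are those of B3LYP-D3(BJ)/def2-SVP. For this step the calculation gives a reaction energy of -43.1 kcal/mol at B3LYP-D3(BJ)/def2-SVP and of -41.9 kcal/mol at B3LYP-D3(BJ)/def2-TZVP; the shift is +1.2 kcal/mol. Within the class, over 99 counted steps, the median shift is +1.2 kcal/mol, with eight of ten between +0.6 kcal/mol and +1.9 kcal/mol; this step, one of those counted, lies inside that span. On a further step of the class, add 1.2 kcal/mol to its reaction energy at B3LYP-D3(BJ)/def2-SVP to estimate the one at B3LYP-D3(BJ)/def2-TZVP, usually to within 0.7 kcal/mol, as far as that span reaches from the median; such a margin covers the move from one level to the other and says nothing of the error left at the second. On this step -43.1 kcal/mol plus 1.2 kcal/mol gives -41.9 kcal/mol, which is the value computed at B3LYP-D3(BJ)/def2-TZVP to the tenth.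

How often such an estimate holds was counted on some computed cases of the class; for further cases it may hold less often.

With the geometries unchanged, a better level, ωB97M-V/def2-TZVP, gives this step a reaction energy of -52.6 kcal/mol.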